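`CC(C)C[C@H:9]([CH3:6])[O:2][CH:5]=[O:7]>>CC(C)C[CH:9]=[CH2:6].[O:2]=[CH:5][OH:7]`

`Fc1ccccc1[C@@H:9]([CH3:6])[O:2][CH:5]=[O:7]>>Fc1ccccc1[CH:9]=[CH2:6].[O:2]=[CH:5][OH:7]`

The two reactions drawn here belong to one class: read from left to right, each is an ester pyrolysis (syn elimination of an acid from a carboxylic or carbonic ester).

The single change between the two structures is the group on C9: an isobutyl group in the isobutyl member, a 2-fluorophenyl ring in the 2-fluorophenyl member. The isobutyl group is joined to C9 through its methylene carbon; the aryl ring is joined through a ring carbon whose neighbour in the ring bears the fluorine. Each molecule is a formate ester of a secondary alcohol: C9 carries one hydrogen, the varied group, the methyl carbon C6 and the ester oxygen O2, and O2 is bonded to the formyl carbon C5, which bears the carbonyl oxygen O7. In both reactions the H6-O7 bond forms, while the H6-C6 and C9-O2 bonds break. C6-C9 rises to a double bond, O2-C5 rises to a double bond, and C5-O7 drops to a single bond. At the transition state the reacting atoms H6, O7, C5, O2, C9 and C6 form a ring of six atoms. The varied group sits directly on one of these reacting atoms, C9, an end of the bond that breaks to O2. Each reaction gives formic acid, with O2 as its carbonyl oxygen and O7 as its hydroxyl oxygen, and a terminal alkene that keeps the varied group on C9.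

A gap is called only where it is larger than 1.0 kcal/mol; the barriers are told at B3LYP-D3(BJ)/def2-SVP, in the gas phase, all of them; the two barriers have one kind of zero: the reactant at its lowest located minimum; no structure is optimised anew for the other kind of energy: geometries and harmonic frequencies are those of B3LYP-D3(BJ)/def2-SVP; the zero-point-corrected energy is the electronic energy plus the zero-point energy of the harmonic vibrations.

The isobutyl member's barrier stands at 46.6 kcal/mol and the 2-fluorophenyl member's at 43.5 kcal/mol in electronic energy: the two lie 3.1 kcal/mol apart, and the 2-fluorophenyl member has the lower barrier.

In the zero-point-corrected energy the barrier is 42.0 kcal/mol for the isobutyl member and 39.0 kcal/mol for the 2-fluorophenyl member: the two lie 3.0 kcal/mol apart, and the 2-fluorophenyl member has the lower barrier.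

The change from electronic energy to the zero-point-corrected energy moves the isobutyl member's barrier by -4.6 kcal/mol and the 2-fluorophenyl member's by -4.5 kcal/mol; the 2-fluorophenyl member's barrier less the isobutyl member's makes a gap of -3.1 kcal/mol before the change and of -3.0 kcal/mol after, a move of 0.1 kcal/mol.

Across 157 counted pairs of 169 reactions in this class, the same change of the kind of energy moves a barrier by 4.6 kcal/mol in the median and a pair's gap by 0.2 kcal/mol, sizes without sign; eight of ten gaps move by 0.4 kcal/mol or less; 105 of the pairs have a gap that is called in electronic energy: in the zero-point-corrected energy the order is kept in 102 of these, turned round in none and too close to call in 3; the count holds this pair too.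

Should a further pair of this class come up, the gap in electronic energy carries over to the zero-point-corrected energy as it is, within 0.4 kcal/mol in eight cases of ten; a barrier by itself moves by 4.6 kcal/mol in the median, at least twice as far as a gap (0.2 kcal/mol); the 0.4 kcal/mol comes from the spread of the gaps' moves and holds nothing of the error of the harmonic treatment.

Worked on this pair: a move of 0.1 kcal/mol, within the 0.4 kcal/mol that eight of ten keep; and the order stands: the lower barrier is the 2-fluorophenyl member's in electronic energy and in the zero-point-corrected energy.

How often such an estimate holds was counted on some computed cases of the class; for further cases it may hold less often.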